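Let us begin with what stands on the board, and we write the reaction out in full: `CC(=O)OCC[C:6]#[CH:9].C[S:1][OH:7]>>CC(=O)OCC[C:6](=[CH2:9])[S@:1](C)=[O:7]`. In the alkyne, C6 carries a two-carbon chain that ends on the oxygen of an acetate ester group, and C9, the terminal carbon of the triple bond, carries a hydrogen of its own. In the other molecule, S1 carries a methyl group and O7, and O7 carries H7.

Now we count what has to change. C9-H7 forms, C6-S1 forms, and O7-H7 breaks. On the right, C6 and C9 are joined by a double bond, the S1-O7 bond has gone from single to double, and S1 holds the methyl group, O7 and C6. The step drawn here, read from left to right, is a syn addition of a sulfenic acid to an alkyne over five centres, giving the vinyl sulfoxide.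

Our question is how high the saddle point between these two ends lies. And what does that height depend on: from which point do we count it, with which method, and in which surrounding medium?

We need a convention before any energy goes on the board: the level is ωB97M-V/def2-TZVP//B3LYP-D3(BJ)/def2-SVP in the gas phase, the energies are given in electronic energy and a barrier is counted from the separated molecules, unless something else is named. With that agreed, the two molecules face a barrier of 12.7 kcal/mol above the separated molecules, in electronic energy at ωB97M-V/def2-TZVP//B3LYP-D3(BJ)/def2-SVP in the gas phase.

Now the starting point. Two molecules have to meet before anything reacts. The complex they form at the reactant end of the path is a zero of its own, and the same saddle point then carries a barrier of 19.7 kcal/mol above the complex of the two partners, in electronic energy at ωB97M-V/def2-TZVP//B3LYP-D3(BJ)/def2-SVP in the gas phase. How far apart do the two zeros lie at the level of the geometry itself? Counted from the complex of the two partners the barrier in electronic energy at B3LYP-D3(BJ)/def2-SVP in the gas phase is 10.3 kcal/mol higher than counted from the separated molecules. The depth of the complex is no sharp number here: in a double-zeta basis close partners borrow each other's basis functions, and that lowers both the complex and the transition state by a few kcal/mol against the separated molecules.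

Next we hold the structures still and change only the method. With the saddle point and the minima on both sides kept as optimised at B3LYP-D3(BJ)/def2-SVP, the barrier in electronic energy above the separated molecules in the gas phase comes to 7.0 kcal/mol at B3LYP-D3(BJ)/def2-SVP, 13.4 kcal/mol at B3LYP/6-31G(d), 13.4 kcal/mol at M06-2X/def2-TZVP, 15.4 kcal/mol at ωB97X-D/6-311+G(d,p) and 12.7 kcal/mol at ωB97M-V/def2-TZVP. How does each method stand against the level on which the geometries were optimised? To begin, set against B3LYP-D3(BJ)/def2-SVP, B3LYP/6-31G(d)//B3LYP-D3(BJ)/def2-SVP raises the barrier, counted from the separated molecules, by 6.4 kcal/mol; both barriers are in electronic energy in the gas phase. Next, set against B3LYP-D3(BJ)/def2-SVP, M06-2X/def2-TZVP//B3LYP-D3(BJ)/def2-SVP raises the barrier, counted from the separated molecules, by 6.4 kcal/mol; both barriers are in electronic energy in the gas phase. Then, set against B3LYP-D3(BJ)/def2-SVP, ωB97X-D/6-311+G(d,p)//B3LYP-D3(BJ)/def2-SVP raises the barrier, counted from the separated molecules, by 8.4 kcal/mol; both barriers are in electronic energy in the gas phase.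

Last comes the surrounding medium. How far does the count move once a continuum stands around the molecules? We take one solvent with two models, and then a second solvent with two models. To start, at B3LYP-D3(BJ)/def2-SVP, in electronic energy, a conductor-like polarizable continuum model of acetonitrile in place of the gas phase raises the barrier, counted from the separated molecules, by 2.8 kcal/mol. Staying with that solvent, at B3LYP-D3(BJ)/def2-SVP, in electronic energy, the SMD (solvation model based on density) continuum model of acetonitrile in place of the gas phase raises the barrier, counted from the separated molecules, by 2.7 kcal/mol. Turning to the second solvent, at B3LYP-D3(BJ)/def2-SVP, in electronic energy, a conductor-like polarizable continuum model of toluene in place of the gas phase raises the barrier, counted from the separated molecules, by 1.7 kcal/mol. With its other model, at B3LYP-D3(BJ)/def2-SVP, in electronic energy, the SMD (solvation model based on density) continuum model of toluene in place of the gas phase raises the barrier, counted from the separated molecules, by 1.5 kcal/mol.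

Where does the step lead? The step has a reaction energy that comes to -15.4 kcal/mol between the minima at the two ends of the path, in electronic energy at B3LYP-D3(BJ)/def2-SVP in the gas phase. The path has a reaction energy that comes to -23.2 kcal/mol between the minima at the two ends of the path, in electronic energy at ωB97M-V/def2-TZVP//B3LYP-D3(BJ)/def2-SVP in the gas phase.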